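`C=[CH:5][C:1]1(N)[O:9][CH:3]1[CH:8]=[C:4]=O`

One bond has to be made, C4-C5, and two have to be broken, C1-C5 and C3-O9. The whole change, with labels on the reacting atoms, is `C=[CH:5][C:1]1(N)[O:9][CH:3]1[CH:8]=[C:4]=O>>C=[CH:5][C:4](=O)/[CH:8]=[CH:3]\[C:1](N)=[O:9]`.

What do the drawn structures say? In the reactant `C=[CH:5][C:1]1(N)[O:9][CH:3]1[CH:8]=[C:4]=O` the atoms C1, O9 and C3 make up a ring of three atoms. C1 carries an amino group and the vinyl group, whose inner carbon is C5. C3 carries the chain that runs through C8 to C4, and C4 bears the terminal oxygen. In the product `C=[CH:5][C:4](=O)/[CH:8]=[CH:3]\[C:1](N)=[O:9]` the small ring is gone. C5 is now bonded to C4, so the vinyl group has moved from one end of the chain to the other. C1 keeps the amino group, and C1-O9 rises to a double bond. C3-C8 rises to a double bond as well, while C4-C8 drops to a single bond.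

How are these atoms arranged when the change takes place? At the transition state the reacting atoms form a ring of six atoms: C1, C3, C8, C4 and C5 along the carbon chain and the migrating group, and O9 beside them.

Three things are open. Where in the stretch of bond change does the transition state lie? How high is it? And does the ring oxygen let go of C3 in the same part of the path in which the vinyl group moves, or in another part?

Two conventions are needed for what comes next. The first concerns the bonds: by bond order is meant the Wiberg bond order in the IAO basis, by charge the IAO charge. The second concerns the energies: unless something else is named, an energy here is an electronic energy at B3LYP-D3(BJ)/def2-SVP in the gas phase, and a barrier is counted from the minimum at the reactant end of the path.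

Where do the three bonds stand near the reactant end? There are three things to look at: the gap between C4 and C5, the link from C1 to the vinyl group, and the ring bond from C3 to oxygen. The calculation finds that at 3% of the stretch of the path in which the bonds change the electronic energy at B3LYP-D3(BJ)/def2-SVP in the gas phase is 11.1 kcal/mol above the minimum at the reactant end of the path, with C4-C5 at 2.57 Å (bond order 0.04), C1-C5 at 1.50 Å (0.98), C3-O9 at 1.62 Å (0.80).

Where is the top of the path? In the computed profile, the transition state lies at 50% of the stretch of the path in which the bonds change.

How high is that top? The path itself has a barrier in electronic energy above the minimum at the reactant end of the path at B3LYP-D3(BJ)/def2-SVP in the gas phase that comes to 37.8 kcal/mol. On the same geometries, the second method yields a barrier in electronic energy above the minimum at the reactant end of the path at ωB97M-V/def2-TZVP//B3LYP-D3(BJ)/def2-SVP in the gas phase that comes to 45.9 kcal/mol.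

Do the ring opening and the arrival of the vinyl group at C4 go side by side? As for the sequence, along the path C4-C5 lags behind C3-O9. And against the departure of the vinyl group from C1? Here along the path C3-O9 changes before C1-C5.

What remains is the product end. The same three distances are the ones to look at again, now with the vinyl group on its new carbon and the oxygen attached to C1 alone. In the optimised path, at 98% of the stretch of the path in which the bonds change the electronic energy at B3LYP-D3(BJ)/def2-SVP in the gas phase is 10.3 kcal/mol below the minimum at the reactant end of the path, with C4-C5 at 1.52 Å (bond order 0.95), C1-C5 at 2.33 Å (0.07), C3-O9 at 2.33 Å (0.07).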